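A propyl group and two cyano groups sit on the reacting atoms of `CCC[C:9]([CH:2]=[CH2:6])=[CH2:1].N#C[C:3]#[C:8]C#N>>CCC[C:9]1=[CH:2][CH2:6][C:3](C#N)=[C:8](C#N)[CH2:1]1`. As drawn, from left to right, this step is a Diels-Alder reaction with an alkyne as the dienophile.

What does the diene look like atom by atom? It is `CCC[C:9]([CH:2]=[CH2:6])=[CH2:1]`, and its reacting part is a chain of four carbons: C1 is doubly bonded to C9, C9 is singly bonded to C2, and C2 is doubly bonded to C6. C1 and C6 are the two methylene ends, each with two hydrogens and no other group. C2 is an inner carbon with one hydrogen. C9 is the other inner carbon and bears the propyl group, a straight chain of three carbons, with no hydrogen of its own. The propyl group thus stands next to the end C1, while the end C6 has the unsubstituted C2 as its neighbour.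

What does the dienophile bring? It is `N#C[C:3]#[C:8]C#N`, in which C3 and C8 are joined by a triple bond. Each of these two carbons bears one cyano group and no hydrogen.

Which bonds change? Two bonds form, C6-C3 and C1-C8, and no bond breaks. C3-C8 drops to a double bond. C9-C1 drops to a single bond, C6-C2 drops to a single bond, and C2-C9 rises to a double bond.

What is new in the product? The molecule `CCC[C:9]1=[CH:2][CH2:6][C:3](C#N)=[C:8](C#N)[CH2:1]1` holds a new ring of six carbons. The propyl group stands on the ring at C9, C2 bears its one hydrogen, C3 and C8 each bear a cyano group, and C1 and C6 are ring methylene carbons.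

Barriers from the separated molecules, in electronic energy, in the gas phase, on geometries optimised at B3LYP-D3(BJ)/def2-SVP. Between M06-2X/def2-TZVP and ωB97M-V/def2-TZVP this step's barrier moves by 0.0 kcal/mol: from 13.5 kcal/mol to 13.5 kcal/mol. Of its class 78 steps are computed alike: for them that move has a median of +0.1 kcal/mol, and eight of ten lie between -0.5 kcal/mol and +0.7 kcal/mol: this step lies inside that span. A small median move, +0.1 kcal/mol: on a next step of this class computed alike allow for 0.6 kcal/mol around the barrier at M06-2X/def2-TZVP with the median added: so near the sum came to the barrier at ωB97M-V/def2-TZVP in eight of ten or more of these steps. On this step itself 13.5 kcal/mol with the median added gives 13.6 kcal/mol, 0.1 kcal/mol from the 13.5 kcal/mol at ωB97M-V/def2-TZVP: within that allowance.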